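`C[N:3]=[C:1]=[N:9]c1ccc(Cl)cc1.C[C:4](=[O:8])[OH:2]`

Groups at the reacting atoms, straight off the drawing: in the carbodiimide, the central carbon C1 has two double bonds and no hydrogen, and it sits between N3, which carries a methyl group, and N9, which carries a para-chlorophenyl ring. In acetic acid, the carbonyl carbon C4 carries a methyl group, its doubly bonded oxygen is O8, and the hydroxyl oxygen O2 holds H2. The reaction as drawn: `C[N:3]=[C:1]=[N:9]c1ccc(Cl)cc1.C[C:4](=[O:8])[OH:2]>>C/[N:3]=[C:1](/[NH:9]c1ccc(Cl)cc1)[O:8][C:4](C)=[O:2]`. As drawn, from left to right, this step is an addition of a carboxylic acid to a carbodiimide over a ring of six, giving the O-acylisourea.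

Two bonds form and one breaks. C1-O8 forms, and the oxygen that ends up on C1 is the carbonyl oxygen O8, not the hydroxyl oxygen O2. O2-H2 breaks. N9-H2 forms, and the nitrogen that takes H2 is the aryl-bearing one, not the methyl-bearing one. N9-C1 drops to a single bond. O8-C4 drops to a single bond, and C4-O2 rises to a double bond. The two oxygens of the acid swap their drawn roles: O2 is the carbonyl oxygen of the product, and O8 is the single-bonded link between C4 and C1. In the product `C/[N:3]=[C:1](/[NH:9]c1ccc(Cl)cc1)[O:8][C:4](C)=[O:2]`, C1 has three neighbours, N3, N9 and O8, where the carbodiimide gave it two. N9 now has three neighbours as well: C1, the former H2 and the aryl ring.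

All barriers rest on electronic energies from B3LYP-D3(BJ)/def2-SVP; a barrier is counted from the separated molecules; no structure was relaxed in a solvent model: each such model acts on the gas-phase geometries as they are. This step has a barrier of 6.1 kcal/mol in a conductor-like polarizable continuum model of acetonitrile and one of 6.9 kcal/mol in the SMD (solvation model based on density) continuum model of acetonitrile: the change of model shifts the barrier by +0.8 kcal/mol. Across the 69 steps counted in this class, this change of model moves the barrier by +0.8 kcal/mol in the median; +0.5 kcal/mol to +1.2 kcal/mol covers eight of ten steps; this step is one of the counted; it lies within that span. As for a further step of this class, to get the barrier in the SMD model of acetonitrile, add 0.8 kcal/mol to the one in the conductor-like model of acetonitrile; the margin on that is 0.4 kcal/mol, the farthest that the span runs from its median; the margin is on the shift alone, not on how true either model is. Put to this step, the rule gives 6.1 kcal/mol plus 0.8 kcal/mol, or 6.9 kcal/mol: to the tenth the barrier computed in the SMD model of acetonitrile; had nothing been added, 0.8 kcal/mol would lie between the two. On the same geometries the more reliable ωB97M-V/def2-TZVP puts this step's gas-phase barrier 5.9 kcal/mol higher than B3LYP-D3(BJ)/def2-SVP does.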